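I start with what is drawn. The reactant is `CC(C)C(N)N=O`, with labels `C[CH:8](C)[CH:9](N)[N:2]=[O:5]`. C9 carries an amino group, one hydrogen, the nitroso nitrogen N2 and the carbon C8. C8 is the middle carbon of an isopropyl group, with two methyl groups and one hydrogen. N2 is doubly bonded to O5.

Now the product, `C[CH:8](C)/[N+:2]([O-:5])=[CH:9]/N`. The isopropyl carbon sits on nitrogen. So C8-N2 forms. C9-C8 breaks. C9-N2, drawn single in the reactant, rises to a double bond. N2-O5, drawn double, drops to a single bond. N2 ends with a formal positive charge, O5 with a formal negative one. The amino group stays on C9 throughout.

I commit to this reading: the isopropyl group moves from C9 to the neighbouring N2. The atoms that take part in the shift are C8, C9 and N2. At the saddle point these reacting atoms form a ring of three atoms.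

The saddle point and the minima on both sides of it were optimised at B3LYP-D3(BJ)/def2-SVP. The other levels are single points on those geometries.

What is open? How high is the barrier at the level of the geometries? What do the two other levels give for the same shift? How much energy separates the two ends of the path? By how much does the barrier move from level to level?

I fix the convention before any energy: barriers are counted from the minimum at the reactant end of the path; unless something else is named they are given in electronic energy, in the gas phase, at B3LYP-D3(BJ)/def2-SVP.

Barriers come next. For the migration of C8 the calculation gives this result: on the geometries optimised at B3LYP-D3(BJ)/def2-SVP, the saddle point's and those of the minima on both sides, the barrier in electronic energy above the minimum at the reactant end of the path in the gas phase comes to 31.4 kcal/mol at B3LYP-D3(BJ)/def2-SVP, 36.4 kcal/mol at M06-2X/def2-TZVP and 37.7 kcal/mol at ωB97M-V/def2-TZVP.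

Then the reaction energies, level by level. From nitroso compound to product the calculation gives a -15.3 kcal/mol reaction energy in electronic energy between the minima at the two ends of the path at B3LYP-D3(BJ)/def2-SVP in the gas phase. The next level yields a -13.4 kcal/mol reaction energy in electronic energy between the minima at the two ends of the path at M06-2X/def2-TZVP//B3LYP-D3(BJ)/def2-SVP in the gas phase. The third level yields a -11.3 kcal/mol reaction energy in electronic energy between the minima at the two ends of the path at ωB97M-V/def2-TZVP//B3LYP-D3(BJ)/def2-SVP in the gas phase.

Now the shifts against the level of the geometries, in the same order. According to the calculation, in electronic energy in the gas phase, the change from B3LYP-D3(BJ)/def2-SVP to M06-2X/def2-TZVP//B3LYP-D3(BJ)/def2-SVP raises the barrier, counted from the minimum at the reactant end of the path, by 5.0 kcal/mol. For the remaining level, in electronic energy in the gas phase, the change from B3LYP-D3(BJ)/def2-SVP to ωB97M-V/def2-TZVP//B3LYP-D3(BJ)/def2-SVP raises the barrier, counted from the minimum at the reactant end of the path, by 6.4 kcal/mol.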